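`C[C@@:8]1(c2ccccn2)[CH:7]=[CH:6][CH2:5][S:3]1(=O)=O`

Both reactions start from a five-membered ring built from S3, C5, C6, C7 and C8, with two oxygens on S3, a double bond between C6 and C7, and a methyl group on C8. Both also share one set of bond changes: C8-S3 and C5-S3 break, sulfur dioxide leaves, C8-C7 and C6-C5 rise to double bonds, and C7-C6 drops to a single bond. The 2-pyridyl member reacts as `C[C@@:8]1(c2ccccn2)[CH:7]=[CH:6][CH2:5][S:3]1(=O)=O>>C/[C:8](c1ccccn1)=[CH:7]\[CH:6]=[CH2:5].O=[S:3]=O`, the isobutyl member as `CC(C)C[C@@:8]1(C)[CH:7]=[CH:6][CH2:5][S:3]1(=O)=O>>CC(C)C/[C:8](C)=[CH:7]/[CH:6]=[CH2:5].O=[S:3]=O`. The single variation is the second group on C8, a 2-pyridyl ring in `C[C@@:8]1(c2ccccn2)[CH:7]=[CH:6][CH2:5][S:3]1(=O)=O` and an isobutyl chain in `CC(C)C[C@@:8]1(C)[CH:7]=[CH:6][CH2:5][S:3]1(=O)=O`. That group stands directly on an atom that loses a bond, while C5, the other carbon that loses its bond to S3, carries two hydrogens.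

What does the exchange do to the barrier? Does it touch C8-S3 alone, or C5-S3 as well? How evenly do the two bonds go, and where does the step end?

What follows is electronic energy at ωB97M-V/def2-TZVP on geometries from B3LYP-D3(BJ)/def2-SVP in the gas phase wherever nothing else is named, with each barrier counted from the reactant at its lowest located minimum. In the calculation, going from the isobutyl member to the 2-pyridyl member lowers the barrier in electronic energy above the reactant at its lowest located minimum at ωB97M-V/def2-TZVP//B3LYP-D3(BJ)/def2-SVP in the gas phase by 3.7 kcal/mol, from 36.0 kcal/mol to 32.3 kcal/mol.

The bond on the varied carbon is the one to look at next. In the optimised structures, C8-S3 at the transition state of the 2-pyridyl member, 2.45 Å, is shorter than that bond at the transition state of the isobutyl member, 2.53 Å. The other breaking bond sits at the methylene end of the ring, on C5. Across the two saddle points, C5-S3 at the transition state of the isobutyl member, 2.18 Å, is shorter than that bond at the transition state of the 2-pyridyl member, 2.26 Å. Within each structure, C5-S3 at the transition state of the 2-pyridyl member, 2.26 Å, is shorter than C8-S3, 2.45 Å, and C8-S3 at the transition state of the isobutyl member, 2.53 Å, is longer than C5-S3, 2.18 Å.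

Distances are one measure of progress, and bond orders are another. By bond order is meant the Wiberg bond order in the IAO basis, at B3LYP-D3(BJ)/def2-SVP. How far have the two breaking bonds come? The mean share of their change in bond order that the two breaking bonds have made at the transition state of the isobutyl member, 57%, and that at the transition state of the 2-pyridyl member, 57%, are about the same. At the transition state of the isobutyl member, C5-S3 is less advanced than C8-S3. How evenly are the two changes shared out? The synchronicity at the transition state of the 2-pyridyl member, 0.87, is larger than that at the transition state of the isobutyl member, 0.79. Placed along the path, the transition state is central in both members.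

Both steps end at a diene, `C=C/C=C(\C)c1ccccn1` or `C=C/C=C(\C)CC(C)C`, beside `O=S=O`. For these two ends, the reaction energy in electronic energy between the separate, relaxed molecules of the two sides at ωB97M-V/def2-TZVP//B3LYP-D3(BJ)/def2-SVP in the gas phase for the 2-pyridyl member, 14.5 kcal/mol, is lower than that for the isobutyl member, 15.9 kcal/mol.

Does the C8-S3 distance at the transition state go along with the barrier here?

In this pair the lower barrier in electronic energy above the reactant at its lowest located minimum at ωB97M-V/def2-TZVP//B3LYP-D3(BJ)/def2-SVP in the gas phase goes with the shorter C8-S3 distance at the transition state.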